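The azide `C[Si](C)(C)[N:2]=[N+:7]=[N-:5]` carries a trimethylsilyl group on N2, and the chain of nitrogens runs from N2 through N7 to the terminal N5. The alkene `C/[CH:4]=[CH:9]/C=O` has a methyl group on C4 and an aldehyde group on C9.

Which bonds must change to reach `C[C@@H:4]1[C@@H:9](C=O)[N:5]=[N:7][N:2]1[Si](C)(C)C`? N2-C4 forms and N5-C9 forms. C4-C9 drops to a single bond, and so does N2-N7. In the product the silyl-bearing nitrogen stands next to the methyl-bearing carbon, and N5 is attached to the carbon with the aldehyde group.

What shape does the saddle point have? The reacting atoms N2, N7, N5, C9 and C4 form a ring of five atoms there, and the aldehyde's carbonyl group is s-cis to the reacting C4-C9 double bond. This saddle point and the minima on both sides of it were optimised at B3LYP-D3(BJ)/def2-SVP. The other levels enter as single points on those structures.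

How high is the barrier, and how does the answer depend on the level that is asked? An energy needs a convention, and for this text the level is B3LYP-D3(BJ)/def2-SVP in the gas phase and the energies are given in electronic energy, unless something else is named; a barrier is counted from the separated molecules.

What does keeping the name of the method and exchanging the basis set do to the barrier? In the calculation, set against B3LYP-D3(BJ)/def2-SVP, B3LYP-D3(BJ)/def2-TZVP//B3LYP-D3(BJ)/def2-SVP raises the barrier, counted from the separated molecules, by 5.7 kcal/mol, both in electronic energy in the gas phase.

What does the second method do with the basis set of the geometry? Here, set against B3LYP-D3(BJ)/def2-SVP, PBE0-D3(BJ)/def2-SVP//B3LYP-D3(BJ)/def2-SVP moves the barrier, counted from the separated molecules, by 0.5 kcal/mol, which counts as about the same, both in electronic energy in the gas phase.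

And the third method, again in that basis set? For this saddle point, set against B3LYP-D3(BJ)/def2-SVP, ωB97X-D/def2-SVP//B3LYP-D3(BJ)/def2-SVP raises the barrier, counted from the separated molecules, by 3.3 kcal/mol, both in electronic energy in the gas phase.

Which barriers stand behind these shifts? The geometry's own level yields a barrier of 12.7 kcal/mol in electronic energy above the separated molecules at B3LYP-D3(BJ)/def2-SVP in the gas phase. The single points on the same set of structures come next, in the same order of levels. The first of them gives a barrier of 18.4 kcal/mol in electronic energy above the separated molecules at B3LYP-D3(BJ)/def2-TZVP//B3LYP-D3(BJ)/def2-SVP in the gas phase. The second single point has a barrier of 12.2 kcal/mol in electronic energy above the separated molecules at PBE0-D3(BJ)/def2-SVP//B3LYP-D3(BJ)/def2-SVP in the gas phase. The third one comes out as a barrier of 16.0 kcal/mol in electronic energy above the separated molecules at ωB97X-D/def2-SVP//B3LYP-D3(BJ)/def2-SVP in the gas phase.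

What does closing the ring return, level by level? The computed answer begins with a reaction energy in electronic energy between the separate, relaxed molecules of the two sides at B3LYP-D3(BJ)/def2-SVP in the gas phase that comes to -17.3 kcal/mol. With the other basis set the calculation finds a reaction energy in electronic energy between the separate, relaxed molecules of the two sides at B3LYP-D3(BJ)/def2-TZVP//B3LYP-D3(BJ)/def2-SVP in the gas phase that comes to -10.0 kcal/mol. The second method has a reaction energy in electronic energy between the separate, relaxed molecules of the two sides at PBE0-D3(BJ)/def2-SVP//B3LYP-D3(BJ)/def2-SVP in the gas phase that comes to -24.5 kcal/mol. The third method has a reaction energy in electronic energy between the separate, relaxed molecules of the two sides at ωB97X-D/def2-SVP//B3LYP-D3(BJ)/def2-SVP in the gas phase that comes to -24.3 kcal/mol. Outside that comparison, ωB97M-V/def2-TZVP, which benchmarks usually find more accurate, gives this step a barrier of 18.8 kcal/mol and a reaction energy of -20.6 kcal/mol on the same geometries.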